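`C[N:4]1[C:2](=[O:3])[C:6](=[O:9])[C:5](C(F)(F)F)=[C:10]1C(F)(F)F`

Let us start with the drawing on the board. The reactant is a five-membered ring. N4 carries a methyl group and is bonded to the carbonyl carbon C2, whose other ring neighbour is a second carbonyl carbon, C6. C6 is bonded to C5, and C5 and C10 share the ring's double bond. Each of these two alkene carbons bears a trifluoromethyl group, and C10 closes the ring back to N4.

We write the whole step out: `C[N:4]1[C:2](=[O:3])[C:6](=[O:9])[C:5](C(F)(F)F)=[C:10]1C(F)(F)F>>C/[N:4]=[C:10](\C(F)(F)F)[C:5](C(F)(F)F)=[C:6]=[O:9].[C-:2]#[O+:3]`.

As drawn, from left to right, this step is a loss of carbon monoxide from a pyrrole-2,3-dione to an imidoylketene.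

Two bonds break, N4-C2 and C2-C6, and both of them end at C2. That carbon departs with O3 as carbon monoxide, and C2-O3 rises to a triple bond. The remaining chain has to rearrange its bonds: N4-C10 rises to a double bond, C6-C5 rises to a double bond, and C5-C10 drops to a single bond. On the right of the arrow, C6 carries double bonds to both C5 and O9.

So we have some questions for the board. How high is the saddle point of this step? From which minimum do we count it? How does the number move when we change the level on fixed geometries, and what happens when a continuum surrounds the molecule?

Let us fix our terms before any energy enters: here the level is ωB97M-V/def2-TZVP//B3LYP-D3(BJ)/def2-SVP in the gas phase, energies are told in electronic energy and a barrier is measured from the reactant at its lowest located minimum, save where something else is named.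

With that agreed, the calculation gives a barrier of 43.4 kcal/mol at ωB97M-V/def2-TZVP//B3LYP-D3(BJ)/def2-SVP in the gas phase, in electronic energy, above the reactant at its lowest located minimum.

There is one reactant here and no partner, so the count needs no complex. The path does have its own end on the reactant side, though, and from there we read a barrier of 43.4 kcal/mol at ωB97M-V/def2-TZVP//B3LYP-D3(BJ)/def2-SVP in the gas phase, in electronic energy, above the minimum at the reactant end of the path.

Now we hold the geometries still and change the level. The barrier in electronic energy above the reactant at its lowest located minimum in the gas phase, always with the saddle point and the minima on both sides as optimised at B3LYP-D3(BJ)/def2-SVP, comes to 47.1 kcal/mol at B3LYP-D3(BJ)/def2-SVP, 44.4 kcal/mol at B3LYP-D3(BJ)/6-31G(d), 54.9 kcal/mol at PBE0-D3(BJ)/def2-SVP and 43.4 kcal/mol at ωB97M-V/def2-TZVP.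

Let us take the shifts one at a time, beginning with the change of basis set. Set against B3LYP-D3(BJ)/def2-SVP, B3LYP-D3(BJ)/6-31G(d)//B3LYP-D3(BJ)/def2-SVP lowers the barrier, counted from the reactant at its lowest located minimum, by 2.7 kcal/mol; both barriers are in electronic energy in the gas phase.

Next comes the change of functional. Set against B3LYP-D3(BJ)/def2-SVP, PBE0-D3(BJ)/def2-SVP//B3LYP-D3(BJ)/def2-SVP raises the barrier, counted from the reactant at its lowest located minimum, by 7.8 kcal/mol; both barriers are in electronic energy in the gas phase.

The medium comes last, with two continuum models for each of two solvents. We begin with the first solvent. Going from the gas phase to a conductor-like polarizable continuum model of toluene at B3LYP-D3(BJ)/def2-SVP, in electronic energy, raises the barrier, counted from the reactant at its lowest located minimum, by 2.3 kcal/mol; going from the gas phase to the SMD (solvation model based on density) continuum model of toluene at B3LYP-D3(BJ)/def2-SVP, in electronic energy, raises the barrier, counted from the reactant at its lowest located minimum, by 3.8 kcal/mol.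

The second solvent gets the same pair of models. Going from the gas phase to a conductor-like polarizable continuum model of acetonitrile at B3LYP-D3(BJ)/def2-SVP, in electronic energy, raises the barrier, counted from the reactant at its lowest located minimum, by 4.3 kcal/mol; going from the gas phase to the SMD (solvation model based on density) continuum model of acetonitrile at B3LYP-D3(BJ)/def2-SVP, in electronic energy, raises the barrier, counted from the reactant at its lowest located minimum, by 6.1 kcal/mol.

Where does the step lead? The path closes with a reaction energy of 36.1 kcal/mol at B3LYP-D3(BJ)/def2-SVP in the gas phase, in electronic energy, between the minima at the two ends of the path. The calculation also finds a reaction energy of 26.1 kcal/mol at ωB97M-V/def2-TZVP//B3LYP-D3(BJ)/def2-SVP in the gas phase, in electronic energy, between the minima at the two ends of the path.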